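Start with the groups, and you can read them straight off `N#C[C:3]1=[CH:9][CH:6]=[CH:4]C1.C[CH:1]=[O:2]>>C[C@H:1]1[C@@:3]2(C#N)C[C@H:4]([CH:6]=[CH:9]2)[O:2]1`: the cyano group sits on C3, the methyl group sits on C1, C4 bears a single hydrogen, and O2 is the oxygen of a carbonyl group. As drawn, from left to right, this step is a hetero-Diels-Alder reaction of a diene with a heterodienophile. What do you have on the left? One molecule is a cyclopentadiene with a cyano substituent: a five-membered ring of C3, C9, C6, C4 and one methylene carbon, which is joined to both C3 and C4. The other is acetaldehyde, in which C1 holds the methyl group, one hydrogen and O2. And on the right? You have a single bicyclic molecule. Which bonds are new there? C3-C1 forms, and C4-O2 forms. Which double bonds are gone? C3-C9 drops to a single bond, C6-C4 drops to a single bond, and C1-O2 drops to a single bond. Meanwhile C9-C6 rises to a double bond. Where does that leave the skeleton? C3 and C4 are now the bridgeheads, and three bridges run between them: the methylene carbon, the pair C9 and C6, and the pair C1 and O2. All energies are electronic energies in the gas phase; the two levels differ in how the energy is computed, not in the structures: the geometries are those of B3LYP-D3(BJ)/def2-SVP; a reaction energy is the difference between the separate, relaxed molecules of the two sides. This step's reaction energy is -3.9 kcal/mol at B3LYP-D3(BJ)/def2-SVP and 1.8 kcal/mol at B3LYP-D3(BJ)/def2-TZVP; that is a shift of +5.7 kcal/mol; so the reaction energy changes sign with the level. For this class (648 counted steps), shifts run from +4.2 kcal/mol to +7.8 kcal/mol in eight cases of ten, with a median of +6.6 kcal/mol; this step, one of those counted, lies inside that span. For a further step of this class, the reaction energy at B3LYP-D3(BJ)/def2-TZVP is estimated as the one at B3LYP-D3(BJ)/def2-SVP plus 6.6 kcal/mol, give or take 2.4 kcal/mol (how far that span reaches from its median); that margin is on the change of level alone. Worked on this step, -3.9 kcal/mol plus 6.6 kcal/mol makes 2.7 kcal/mol, where B3LYP-D3(BJ)/def2-TZVP gives 1.8 kcal/mol; the two values lie 0.9 kcal/mol apart, inside the margin. With the geometries unchanged, a better level, ωB97M-V/def2-TZVP, gives this step a reaction energy of -8.3 kcal/mol. In electronic energy the step is therefore downhill, not uphill.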